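`FC(F)[C:2](C(F)F)=[O+:5][O-:9].CC[OH:6]`

Study notes, reading the drawing first: two difluoromethyl groups sit on C2 of the carbonyl oxide `FC(F)[C:2](C(F)F)=[O+:5][O-:9]`, and an ethyl group sits on O6 of ethanol `CC[OH:6]`, with the product drawn as `CC[O:6][C:2](C(F)F)(C(F)F)[O:5][OH:9]`.

As drawn, from left to right, this step is an addition of the O-H bond of a single water or alcohol molecule across a carbonyl oxide, computed in the gas phase.

On the left stand two separate molecules. The carbonyl oxide is a chain of C2, O5 and O9: C2 carries a double bond to O5, O5 bears the formal plus charge, and the terminal O9 bears the formal minus charge. C2 has no hydrogen of its own, and each carbon attached to it bears two fluorines and one hydrogen. Ethanol is neutral, and its O6 holds H6 and the ethyl group. On the right stands one neutral molecule, with a hydroperoxide group and an ethoxy group on the same carbon. C2-O6 forms, joining the ethanol oxygen to C2. O9-H6 forms at the end of the chain, and O6-H6 breaks: H6 passes from O6 to O9. C2-O5 drops to a single bond. C2 carries four single bonds in the product, to O5, to O6 and to the two difluoromethyl carbons. O5 and O9 bear no formal charge there, and O6 links the ethyl group to C2.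

The geometries come from B3LYP-D3(BJ)/def2-SVP and stay the same at both levels; a reaction energy is the difference between the separate, relaxed molecules of the two sides; electronic energies in the gas phase are used throughout.

This step's reaction energy is -53.3 kcal/mol at B3LYP/def2-SVP and -58.2 kcal/mol at B3LYP-D3(BJ)/def2-SVP; the shift is -4.9 kcal/mol.

In this class, with 124 steps counted, shifts run from -6.9 kcal/mol to -2.9 kcal/mol in eight cases of ten, with a median of -4.9 kcal/mol; this step is among those counted and lies inside that span.

For a further step of this class, take 4.9 kcal/mol off the value at B3LYP/def2-SVP, and the result estimates that step's reaction energy at B3LYP-D3(BJ)/def2-SVP, usually to within 2.0 kcal/mol, that span's farthest reach from its median; the margin is on the shift between the two levels alone, not on how accurate either level is.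

On this step -53.3 kcal/mol less 4.9 kcal/mol gives -58.2 kcal/mol, which is the value computed at B3LYP-D3(BJ)/def2-SVP to the tenth; the rule aside, 4.9 kcal/mol separates the value at B3LYP/def2-SVP from the value at B3LYP-D3(BJ)/def2-SVP.

How often such an estimate holds was counted on some computed cases of the class; for further cases it may hold less often.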